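The forecaster's first thought on seeing `Cc1c(/[CH:5]=[CH:8]/C(=O)c2ccc(C[C@@H]3SC(NC3=O)=O)cc2)nc(-c2ccccc2)o1.[CH:3]1[CH:2]=[CH:4]C[CH:1]=1>>c1(-c2oc(C)c([C@H:5]3[C@H:4]4C[C@@H:1]([C@@H:8]3C(=O)c3ccc(C[C@H]5C(=O)NC(=O)S5)cc3)[CH:3]=[CH:2]4)n2)ccccc1` was that the aryl ketone should polarise the alkene C5-C8. The forecaster had the drawings, the changing bonds, the method and the questions, and no number.

The reaction is a Diels-Alder reaction.

In the product C5-C4 and C8-C1 are new bonds. C5-C8 turns into a single bond, as do C4-C2 and C3-C1, and C2-C3 rises to a double bond. The ketone stands on C8 and the oxazole ring on C5. Which of the new bonds should be the tighter at the saddle point?

The forecaster reasoned that C5 was the electrophilic end of the alkene because it lay remote from the carbonyl. The forecaster argued that C5 had the larger coefficient in the lowest empty orbital. The forecaster expected C4 to bond to C5 earlier and C8 to lag behind. Charge was expected to flow from the diene into the ketone, and that flow should favour the imbalance. The oxazole ring on C5 was thought to moderate the effect by conjugating with the alkene and donating density into the enone. The forecaster concluded that the asynchrony would be moderate, with C8-C1 the longer of the two bonds at the saddle point.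

How high should the barrier be? The forecaster judged cyclopentadiene a pre-organised and very reactive diene, so the intrinsic barrier should be kept down. The forecaster reasoned that a chalcone-like, disubstituted dienophile would be less reactive than a simple vinyl ketone. The forecaster assumed that the loss of conjugation on both sides of the alkene would cost energy. It thought an aryl ketone a weaker activator than an aldehyde. The forecaster concluded with one figure for the barrier.

What does the calculation say? Both geometries and energies rest on the neural network potential OrbMol v2. The potential was fitted to ωB97M-V/def2-TZVPD. Geometries and energies both carry a correction from a small network trained on related steps at the potential's target DFT level. Values are gas-phase electronic energy, measured from the partners' complex.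

How high does the barrier lie? The computation finds a barrier of 20.0 kcal/mol. The blind guess of 19.0 kcal/mol for the barrier was 1.0 kcal/mol too low. Just one starting conformer and arrangement of the partners was followed.

And the step as a whole? Across it there is an energy of reaction of -19.2 kcal/mol from the first minimum to the last.

How far has each bond changed at the transition state? GFN2-xTB supplied charges and Wiberg bond orders. The new bonds show a bond order of 0.39 for C5-C4 at the saddle and a bond order of 0.25 for C8-C1. The former alkene carries a bond order of 1.39 for C5-C8. The diene carbons show a bond order of 1.41 for C4-C2, a bond order of 1.41 for C2-C3 and a bond order of 1.49 for C3-C1.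

How long are the new bonds? The finished bonds stand as C5-C4 at 1.57 Å at the product end and C8-C1 at 1.57 Å at the product end. The saddle point has a C5-C4 length of 2.07 Å. The guess of 2.13 Å for C5-C4 ended up 0.06 Å too long. Next comes C8-C1 at 2.33 Å at the transition state. The forecast of 2.38 Å for C8-C1 came out 0.05 Å too long. The carbonyl group on the alkene lies under the diene (endo), and the other approach is not told here.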